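Labels first, for the bonds to make and break: `C[N:8](C)[C@@H:7](C)[CH2:6][O:3]N>>C[N:8](C)[CH2:6][C@@H:7](C)[O:3]N`. In this step a carbon-nitrogen bond forms, a carbon-oxygen bond forms, a carbon-nitrogen bond breaks and a carbon-oxygen bond breaks; the steps of its class, steps that start from one molecule, taken from two public data sets and computed anew, all share this pattern of bonds between the same elements. Of a structure only the changing bonds, and which of them have an atom in common, decide on membership; 9 non-hydrogen atoms is the largest member's size.

Note to self, walking through the drawing: two bonds break, C6-O3 and C7-N8, and two form, C6-N8 and C7-O3. The reactant is one open chain of three carbons, with a nitrogen group and an oxygen group on neighbouring carbons. C6 is the methylene end of that chain: two hydrogens, a bond to C7, and O3. O3 is the oxygen of an aminooxy group, so its other neighbour is a terminal amino nitrogen with two hydrogens. C7 is the middle carbon and a stereocentre, carrying a hydrogen, a methyl group, C6 and N8. N8 is a tertiary amine nitrogen, with two methyl groups and C7 as its three neighbours. It is the dimethylamino group. At the saddle point the reacting atoms C6, O3, C7 and N8 form a ring of four atoms. The product is an isomer of the reactant: the methylene carbon C6 now bears the dimethylamino group, and C7 now bears the aminooxy group.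

The two barriers are taken from the minimum at the reactant end of the path; one level serves throughout, B3LYP-D3(BJ)/def2-SVP in the gas phase, for geometries and harmonic frequencies too; in this class one molecule passes through the saddle point. No vibration is ever at rest; what all of them keep at absolute zero is the zero-point energy, and its change enters the barrier. A correction of -3.5 kcal/mol leads from this step's barrier of 79.3 kcal/mol in electronic energy to 75.8 kcal/mol with zero-point energy. 104 of this class's steps give a median correction of -4.0 kcal/mol; their middle four fifths span -4.6 kcal/mol to -2.8 kcal/mol; the step told here lies inside that range. With 4.0 kcal/mol taken off, the electronic barrier met the barrier with zero-point energy within 1.2 kcal/mol in at least four of five counted steps; the same serves for a further step of the class. Here: 79.3 kcal/mol less 4.0 kcal/mol leaves 75.3 kcal/mol, against 75.8 kcal/mol computed: 0.5 kcal/mol apart, inside the margin.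

How often such an estimate holds was counted on some computed cases of the class; for further cases it may hold less often.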